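I read the drawing before anything else. One reactant is `[H]/N=C1\C[C:7](=O)[N:3]1[CH3:2]`, the other is `[CH2:4]=[CH2:9]`. The first holds a ring of four atoms. N3 sits in that ring. It is bonded to the carbonyl carbon C7 on one side and to the imine-bearing ring carbon on the other. Outside the ring N3 carries a methyl group, C2, and H2 is one of its hydrogens. The second reactant has nothing but hydrogens on C4 and C9.

Now the product, `[H]/N=C(\C[C:7](=O)[CH2:9][CH3:4])[N:3]=[CH2:2]`. I list what differs. C9-C7 forms. C4-H2 forms. C2-H2 breaks. C7-N3 breaks, so the ring of four is open in the product. C2-N3 rises to a double bond. C9-C4 drops to a single bond. I count the reacting atoms round: C2, H2, C4, C9, C7, N3. That is a ring of six atoms at the saddle point.

What would one expect without numbers? The forecaster reasoned that the methyl hydrogen on nitrogen would be hard to take away. It argued that an alkene without substituents could do nothing for charge building up at its carbons. It thought that the amide bond would have to give up its stabilisation from the nitrogen lone pair. The forecaster judged that ring opening and the cyclic array of six electrons would help, but it thought that help insufficient. So a hard step was expected. For the hydrogen, the forecaster pictured a transfer in progress. It expected the old bond to carbon to be stretched while the new one would still be long. By share of bond-order change, it expected the breaking C2-H2 to be further along than the forming C4-H2.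

Now the saddle point itself. I ask where H2 sits. The calculation gives C4-H2 measuring 1.15 Å at the transition state and C2-H2 measuring 1.86 Å. On the new bond to hydrogen: the forecast of 1.45 Å for C4-H2 is 0.30 Å longer than the calculated value. On the old one: the forecast of 1.32 Å for C2-H2 is 0.54 Å shorter than the calculated value.

Next the heavy atoms. The calculation gives C9-C7 measuring 2.21 Å and C7-N3 measuring 1.47 Å.

Lengths are one view. I want shares of change as well, and I need a definition for that: the charges are IAO charges and the bond orders are of Wiberg's kind, in the IAO basis, at B3LYP-D3(BJ)/def2-SVP on the data set's geometries. On the hydrogen pair: C2-H2 has made 85% of its change in bond order at the transition state, and C4-H2 has made 82% of its change in bond order. On these two bonds: the blind forecast that C2-H2 would be further along than C4-H2 at the transition state does not hold: at the transition state, C2-H2 and C4-H2 are about equally far along. On the heavy-atom pair: C9-C7 has made 33% of its change in bond order at the transition state, and C7-N3 has made 21% of its change in bond order. I set the hydrogen transfer beside the carbon-carbon bond: at the transition state, C9-C7 is less advanced than C4-H2. I set it beside the ring bond too: at the transition state, C7-N3 is less advanced than C2-H2. How even is the whole set? The calculation gives a synchronicity of 0.66 at the transition state. Where does the picture stand between the two sides? On average the four forming and breaking bonds stand at 55% of their change in bond order at the transition state, and the transition state is central.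

What has become of the two bonds that only change order? The calculation gives a bond order of 1.43 for C2-N3 at the transition state and a bond order of 1.20 for C9-C4.

Only now the energies. A word on convention: what follows is electronic energy at B3LYP-D3/TZVP in the gas phase wherever nothing else is named, with each barrier counted from the separate reactants, each as the data set optimised it on its own. Bond orders and charges are ours, at B3LYP-D3(BJ)/def2-SVP on the geometries of the RGD1 data set; the energies are that set's own, at B3LYP-D3/TZVP; the set assigned the saddle point to this reaction with a trained classifier, and it reports no path followed from it at a DFT level. How high is the climb? The calculation gives a barrier in electronic energy at B3LYP-D3/TZVP in the gas phase (above the separate reactants, each as the data set optimised it on its own) that comes to 51.6 kcal/mol. On the barrier: the blind forecast of 52.0 kcal/mol for the barrier in electronic energy at B3LYP-D3/TZVP in the gas phase (above the separate reactants, each as the data set optimised it on its own) lies 0.4 kcal/mol over the calculated value and counts as a hit. How do the two sides compare? The calculation gives a reaction energy of -11.1 kcal/mol in electronic energy at B3LYP-D3/TZVP in the gas phase (between the molecules of the two sides, each as the data set optimised it on its own). And the way back? The calculation gives a reverse barrier in electronic energy at B3LYP-D3/TZVP in the gas phase (above the product as the data set optimised it on its own) that comes to 62.7 kcal/mol.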